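Reading `CC[C:3](CC)([CH2:5]C#N)[S@@:2](C)=[O:1]>>CC[C:3](CC)=[CH:5]C#N.C[S:2][OH:1]` outward from the reacting atoms: C3 is a quaternary carbon that bears two ethyl groups, S2 and C5. C5 is a methylene carbon, with H5, a second hydrogen and the cyano group on it. S2 carries a methyl group and is drawn with a double bond to O1, with no formal charge on either atom. The hydrogen that moves therefore sits on the carbon next to the one bearing sulfur, and the oxygen that takes it sits on that sulfur. As drawn, from left to right, this step is a sulfoxide syn elimination. H5-C5 breaks and H5-O1 forms, which carries H5 from carbon to oxygen. C3-S2 breaks in the same step, and the sulfur fragment leaves C3 as a separate molecule. C5-C3 rises to a double bond, and S2-O1 drops to a single bond. New in the alkene product is that double bond, with C3 now bearing only its two ethyl groups beside it and C5 bearing the cyano group and one hydrogen. New in the small product is the hydroxyl group on S2, made of O1 and H5. Counted from the reactant at its lowest located minimum: electronic energies, gas phase, geometries from B3LYP-D3(BJ)/def2-SVP throughout. The barrier of this step: 15.9 kcal/mol at B3LYP-D3(BJ)/def2-SVP; 25.9 kcal/mol at ωB97M-V/def2-TZVP; the move, +10.0 kcal/mol. The median move among 121 steps of its class computed alike is +12.1 kcal/mol; eight of ten are found in the span from +10.0 kcal/mol to +14.5 kcal/mol: this step lies at the lower edge of that span. What carries over to a next step computed alike is the barrier at B3LYP-D3(BJ)/def2-SVP plus the class's median, with an allowance of 2.4 kcal/mol, as an estimate of the barrier at ωB97M-V/def2-TZVP: eight of ten or more of the counted steps lay inside. If nothing is added, this step's barrier at B3LYP-D3(BJ)/def2-SVP is 10.0 kcal/mol off the one at ωB97M-V/def2-TZVP; the sum comes to 28.0 kcal/mol with the median, 2.1 kcal/mol away: within the allowance. This step is one of the 121 steps counted.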